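Student: For this step, `CO[c:3]1[cH:9][cH:6]o[cH:5]1.FC[CH:7]=[O:8]>>CO[C:3]1=[CH:9][C@H:6]2O[C@@H:5]1[C@H:7](CF)[O:8]2`, how high is the barrier and what does the transition state look like?

Tutor: Start with what a forecaster could do with the structures alone. The forecaster reasoned at first sight that the methoxy group on C3 would control the step. The step drawn here, read from left to right, is a hetero-Diels-Alder reaction of a diene with a heterodienophile. Partner A is `CO[c:3]1[cH:9][cH:6]o[cH:5]1`, which bears C3, C5, C6 and C9, and partner B is `[O:8]=[CH:7]CF`, which bears C7 and O8.

Now look closely at the drawing. In partner A, C3 carries the methoxy group and is bonded to C5 and C9, while C5 and C6 are the two carbons joined to the ring oxygen. In partner B, C7 carries the fluoromethyl group and O8 is the carbonyl oxygen. Two bonds form, C5-C7 and C6-O8. C3-C9 rises to a double bond, and C3-C5, C6-C9 and C7-O8 drop to single bonds.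

The forecaster argued that the methoxy group should act as a donor and push electron density onto C5. That would make C5 the nucleophilic end of partner A. The carbonyl carbon C7 should be the electrophilic site, and the fluoromethyl group beside it should sharpen that. The forecaster concluded that C5-C7 should be the shorter and more advanced of the two forming bonds at the transition state. C6-O8 was thought to lag clearly behind, because the carbonyl oxygen would become a good partner only once charge had shifted onto it. Overall the transition state should be central, neither very early nor product-like. The forecaster reasoned that the main expense would be disrupting the ring of partner A and distorting the planar aldehyde. The forecaster expected the donor-acceptor match of the partners to pay back part of that expense. It guessed a barrier from that balance, along with a length for each forming bond.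

Now let us take the calculation one question at a time, beginning with the kind of path. The saddle point has a single imaginary frequency of 399i cm-1, and the path runs in one stage. The reacting atoms form a ring of six atoms at this exo transition state.

Next come the distances between the atoms that must bond. The optimised structure has a C5-C7 distance of 1.81 Å at the transition state. The forecast of 2.05 Å for C5-C7 is 0.24 Å longer than the calculated value. The other new bond appears in the same structure with a C6-O8 distance of 2.12 Å. The forecast of 2.40 Å for C6-O8 is 0.28 Å longer than the calculated value. The path ends with a C5-C7 distance of 1.57 Å at the product end of the path and a C6-O8 distance of 1.45 Å.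

Distances tell only part of the story, so turn to the bonding itself. Here the bond orders are of Wiberg's kind, in the IAO basis and the charges are IAO charges, at B3LYP-D3(BJ)/def2-SVP. The saddle point carries a bond order of 0.63 for C5-C7 at the transition state and a bond order of 0.31 for C6-O8. Among the bonds already present, the same structure has a bond order of 1.47 for C3-C9, a bond order of 1.13 for C5-C3 and a bond order of 1.30 for C9-C6. The carbonyl of partner B shows a bond order of 1.33 for C7-O8. C5-C7 has made 66% of its change in bond order, and C6-O8 has made 34% of its change in bond order. The two forming bonds have made 50% of their change in bond order on average. The blind forecast that the transition state would be central holds: the saddle point is central.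

That leaves the price of reaching this geometry. Unless the sentence names something else, read every energy as electronic energy at ωB97M-V/def2-TZVP on geometries from B3LYP-D3(BJ)/def2-SVP in the gas phase and every barrier as measured from the separated molecules. Getting each partner into shape has its cost: the electronic distortion energy of partner A at B3LYP-D3(BJ)/def2-SVP in the gas phase, 26.5 kcal/mol, is larger than that of partner B, 20.8 kcal/mol. Against those costs stands an electronic interaction energy of -34.4 kcal/mol between the two distorted partners at the transition state at B3LYP-D3(BJ)/def2-SVP in the gas phase. On the orbital side, the gap from the HOMO of partner B to the LUMO of partner A at B3LYP-D3(BJ)/def2-SVP, 7.8 eV, is larger than the gap from the HOMO of partner A to the LUMO of partner B at B3LYP-D3(BJ)/def2-SVP, 4.4 eV. Along with that, partner A has given up 0.36 e of charge at the transition state.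

For the step as a whole, the calculation gives a reaction energy of -7.9 kcal/mol at ωB97M-V/def2-TZVP//B3LYP-D3(BJ)/def2-SVP in the gas phase, in electronic energy, between the separate, relaxed molecules of the two sides. Now we can answer your question about the climb. A first estimate is a barrier of 12.8 kcal/mol at B3LYP-D3(BJ)/def2-SVP in the gas phase, in electronic energy, above the separated molecules. The final figure is a barrier of 15.2 kcal/mol at ωB97M-V/def2-TZVP//B3LYP-D3(BJ)/def2-SVP in the gas phase, in electronic energy, above the separated molecules. The blind forecast of 25.0 kcal/mol for the barrier in electronic energy above the separated molecules at ωB97M-V/def2-TZVP//B3LYP-D3(BJ)/def2-SVP in the gas phase lies 9.8 kcal/mol over the calculated value.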